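Which bonds change in the step `O=[C:1]=[C:5](Cl)Cl.CC(C)(C)C[C:4]#[CH:3]>>CC(C)(C)C[C:4]1=[CH:3][C:1](=O)[C:5]1(Cl)Cl`, how far has each come at the transition state, and how high is the barrier?

C5-C4 and C1-C3 have to form, and these are the two new bonds of the step. C5-C1 drops to a single bond, and C3-C4 drops to a double bond; the drawn structures show no bond that breaks outright. The step drawn here, read from left to right, is a [2+2] cycloaddition of a ketene with an alkyne to a cyclobutenone. Partner A is `O=[C:1]=[C:5](Cl)Cl`, which bears C1 and C5, and partner B is `[CH:3]#[C:4]CC(C)(C)C`, which bears C3 and C4. C1 bears the oxygen and C5 bears two chlorine atoms. C3 bears one hydrogen, and C4 bears a methylene group that leads to a tert-butyl group. The product has a four-membered ring with a ketone carbonyl group.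

Two questions stand open: do the two new bonds grow at one pace, and which partner hands electrons to which? The charges are IAO charges and the bond orders are of Wiberg's kind, in the IAO basis, at B3LYP-D3(BJ)/def2-SVP. The saddle point shows lengths of 2.91 Å for C5-C4 and 1.86 Å for C1-C3 at the transition state. The closed ring has C5-C4 measuring 1.52 Å at the product end of the path and C1-C3 measuring 1.49 Å. How far along its way does that put each bond? The calculation finds a bond order of 0.07 for C5-C4 at the transition state and a bond order of 0.44 for C1-C3. C5-C4 has covered 7% of the way to its product bond order, and C1-C3 has covered 42% of the way to its product bond order. Along the path C5-C4 lags behind C1-C3. The path runs in two stages through a single transition state, with no minimum between them. The saddle point is early, and on average the two forming bonds stand at 25% of their change in bond order at the transition state.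

For the electrons, the frontier orbitals come in first. The gap from the HOMO of partner A to the LUMO of partner B at B3LYP-D3(BJ)/def2-SVP, 7.4 eV, is larger than the gap from the HOMO of partner B to the LUMO of partner A at B3LYP-D3(BJ)/def2-SVP, 4.7 eV. In the optimised structure, partner B has given up 0.29 e of charge at the transition state, and partner A has taken up 0.29 e of charge at the transition state. C1, the carbon that carries the oxygen, has a charge of 0.42 e on C1 at the reactant end of the path and then a charge of 0.32 e on C1 at the transition state.

Now the energies. Here the level is ωB97X-D/def2-SVP//B3LYP-D3(BJ)/def2-SVP in the gas phase, energies are told in enthalpy and a barrier is measured from the separated molecules, save where something else is named. What does it cost to bend each partner into shape, and what does their contact pay back? The 21.6 kcal/mol of electronic energy to distort partner A, the 4.4 kcal/mol of electronic energy to distort partner B and the electronic interaction energy of -20.2 kcal/mol between them add up to the barrier of 5.8 kcal/mol in electronic energy above the separated molecules at B3LYP-D3(BJ)/def2-SVP in the gas phase. For the step itself, the calculation arrives at a barrier that comes to 9.7 kcal/mol in enthalpy above the separated molecules at ωB97X-D/def2-SVP//B3LYP-D3(BJ)/def2-SVP in the gas phase. The step closes with a reaction energy that comes to -60.8 kcal/mol in enthalpy between the separate, relaxed molecules of the two sides at ωB97X-D/def2-SVP//B3LYP-D3(BJ)/def2-SVP in the gas phase. On the same geometries the more reliable ωB97M-V/def2-TZVP gives this step a reaction energy of -53.0 kcal/mol in enthalpy.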